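Notes on this one, for later use. In the reactant, `COC/[C:2]([C:8](C(F)(F)F)=[O:6])=[C:5](\C)[O:9][C:7](C)=O`, C2 carries a methoxymethyl group and the carbonyl carbon C8, and it is double-bonded to C5. C8 bears a trifluoromethyl group and its carbonyl oxygen O6, which makes the whole unit on C2 a trifluoroacetyl group. C5 bears a methyl group and the oxygen O9. O9 is joined to C7, the carbonyl carbon of an acetyl group, and C7 has its own methyl group and its own carbonyl oxygen. As drawn, the methyl group on C5 and the methoxymethyl group on C2 stand on the same side of the double bond, and that leaves O9 and C8 together on the other side.

Reading along the backbone gives the chain O6, C8, C2, C5, O9, with the acetyl group attached at the O9 end. The acetyl group moves from one end of this chain to the other: O6-C7 forms and O9-C7 breaks. In the same step the bonds of the chain swap their orders: C8-C2 rises to a double bond, C2-C5 drops to a single bond, C5-O9 rises to a double bond, and O6-C8 drops to a single bond.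

The product is `COC/[C:2](=[C:8](\C(F)(F)F)[O:6][C:7](C)=O)[C:5](C)=[O:9]`. C2 still carries the methoxymethyl group. C8 still carries the trifluoromethyl group, and its oxygen O6 now bears the acetyl group with C7. C5 still has its methyl group, and with O9 as its carbonyl oxygen it forms an acetyl group on C2. As drawn, the methoxymethyl and trifluoromethyl groups stand on the same side of the double bond, with O6 and C5 on the other. The two ends have traded roles: the ketone sat at the trifluoromethyl end in the reactant and sits at the methyl end in the product, and the ester oxygen has gone the opposite way.

35 reactions that we have computed ourselves make up a card of this reaction's class: each, as drawn, a 1,5-shift of an acyl group between the two oxygens of an enol ester of a 1,3-dicarbonyl compound, each with a path that joins its two ends; all of them start from an enol formate, acetate or other ester formed at the acetyl group of a 1,3-diketone, or an enol acetate formed at the formyl group of a 3-oxoaldehyde, and have 14 to 23 non-hydrogen atoms in all; this reaction, of which the same holds, is not among them. The level is ωB97M-V/def2-TZVP//B3LYP-D3(BJ)/def2-SVP in the gas phase, the energies are electronic, and a barrier counts from the minimum at the reactant end of the path. The card's median barrier, 14.5 kcal/mol, serves as the estimate for this reaction; eight of ten of the card's barriers lie between 12.4 kcal/mol and 16.6 kcal/mol. With each member left out in turn, the median of the others misses its barrier by 1.1 kcal/mol on the mean and comes within two kcal/mol for 77% of them. This reaction's barrier from the calculation itself is 14.1 kcal/mol. That lies inside the span of the card's middle eight tenths. The estimate missed by 0.4 kcal/mol, too high; that is smaller than the card's mean error of 1.1 kcal/mol. At the saddle point, for O6-C7 the card's middle eight tenths run from 1.67 Å to 1.78 Å; the median of all, 1.75 Å, is the estimate; the calculated length, 1.76 Å, lies 0.01 Å from it; for O9-C7 the card's middle eight tenths run from 1.68 Å to 1.80 Å; the median of all, 1.76 Å, is the estimate; the calculated length, 1.76 Å, lies 0.00 Å from it. By how far its bonds have changed, this is a central transition state.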